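What could the forecaster see? Only the two drawn structures, the list of bonds that change, and the question. No energy, no geometry, no bond order. I start from the same place.

The reactant is `[H]/[C-:3]=[C:6]([NH2:4])/[N+:5](C)=[CH:9]\C`. I read it atom by atom. C3 carries a hydrogen and a formal negative charge. C3 is doubly bonded to C6. C6 bears the amino nitrogen N4 and is bonded to N5. N5 carries a methyl group and a formal positive charge, and it is doubly bonded to C9. C9 bears a hydrogen and a methyl group.

The product is `C[CH:9]([NH2:4])[N:5](C)[C:6]#[CH:3]`. Now N4 sits on C9. N5 is neutral and singly bonded to C9. C6 and C3 are joined by a triple bond.

I commit to the bookkeeping. C9-N4 forms. N4-C6 breaks. The amino group moves from C6 to C9, and N5 stays bonded to both carbons. The formal charges of the reactant are gone in the product.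

Now the forecast. The forecaster pictured the lone pair on N4 adding to C9 while the pair on C3 pushed in toward C6. The forecaster reasoned that N4, C6, N5 and C9 would have to form a tight cyclic array. It reasoned that poor alignment of the N4 lone pair with C9 should cost energy. On the other side, the forecaster thought the loss of both formal charges should pull the step strongly toward product. The forecaster judged N4 a good nucleophile and C9 a strong electrophile. It reasoned that the reorganisation would start without much bond breaking. From this balance the forecaster expected a barrier of middling height. The forecaster expected the saddle point to come early, with C9-N4 expected still long and N4-C6 expected only slightly stretched.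

Next, the geometry from the calculation. I take the forming bond by itself. The optimised saddle point has C9-N4 at 1.97 Å at the transition state, and the same contact ends as C9-N4 at 1.45 Å at the product end of the path. On this distance, the blind forecast of 2.05 Å for C9-N4 at the transition state was 0.08 Å too long, which counts as a hit.

Then the breaking bond. It starts as N4-C6 at 1.43 Å at the reactant end of the path, and the saddle point shows N4-C6 at 1.50 Å at the transition state. The forecast of 1.52 Å for N4-C6 was 0.02 Å too long, which counts as a hit.

What moves at the saddle point? The structure has a single imaginary frequency of 498i cm-1. Within that mode, of the stretching of the two forming and breaking bonds in the imaginary mode, C9-N4 makes up 97%.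

How far have the bonds come? One convention before I go on: bond orders are Wiberg bond orders in the IAO basis and charges are IAO charges, at B3LYP-D3(BJ)/def2-SVP. I find a bond order of 0.50 for C9-N4 at the transition state and a bond order of 0.88 for N4-C6. In terms of progress, C9-N4 has covered 47% of the way to its product bond order, and N4-C6 has covered 13% of the way to its product bond order. Over the pair, the two forming and breaking bonds have made 30% of their change in bond order on average. Where the saddle point sits on the path: the blind forecast that the transition state would be early holds: the transition state is early.

I check the nitrogen that migrates. The charges are N4 with a charge of -0.55 e at the reactant end of the path and N4 with a charge of -0.40 e at the transition state.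

Energies are left. Their convention: energies are given in electronic energy at ωB97M-V/def2-TZVP//B3LYP-D3(BJ)/def2-SVP in the gas phase, unless something else is named, and a barrier is counted from the minimum at the reactant end of the path. The two ends of the path are linked by a reaction energy in electronic energy between the minima at the two ends of the path at ωB97M-V/def2-TZVP//B3LYP-D3(BJ)/def2-SVP in the gas phase that comes to -39.7 kcal/mol. How high is the climb? Another functional on the same structures yields a barrier of 33.1 kcal/mol in electronic energy above the minimum at the reactant end of the path at M06-2X/def2-TZVP//B3LYP-D3(BJ)/def2-SVP in the gas phase. The reference value is a barrier of 31.5 kcal/mol in electronic energy above the minimum at the reactant end of the path at ωB97M-V/def2-TZVP//B3LYP-D3(BJ)/def2-SVP in the gas phase. Set against that number, the blind forecast of 20.0 kcal/mol for the barrier in electronic energy above the minimum at the reactant end of the path at ωB97M-V/def2-TZVP//B3LYP-D3(BJ)/def2-SVP in the gas phase was 11.5 kcal/mol too low.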